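What has to happen to the bonds in `C[C@@:7]1(c2cccc(C#N)c2)[CH2:5][C:1](=O)[O:3]1>>C[C:7](c1cccc(C#N)c1)=[O:3].O=[C:1]=[CH2:5]`, and what does this step tell me about a further step of its class?

Two bonds have to break, C5-C7 and O3-C1. As drawn, from left to right, this step is a [2+2] cycloreversion of a beta-lactone to a ketene and a carbonyl compound.

Start with the left side, `C[C@@:7]1(c2cccc(C#N)c2)[CH2:5][C:1](=O)[O:3]1`, which is a single molecule built on a four-membered ring. The ring atoms are linked in the sequence C7, C5, C1, O3, and O3 closes back onto C7. C1 is the carbonyl carbon of the lactone and carries a second oxygen outside the ring. C5 is a methylene carbon with two hydrogens. C7 carries a methyl group and a phenyl ring, and that phenyl ring has a cyano group meta to C7. C7 is also a stereocentre, drawn with one defined configuration.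

The right side holds two separate molecules, and the four-membered ring is gone. No pair of atoms is bonded here that was unbonded on the left. The ketone `C[C:7](c1cccc(C#N)c1)=[O:3]` contains C7 and O3, and C7-O3 rises to a double bond. C7 is no longer a stereocentre as drawn. The ketene `O=[C:1]=[CH2:5]` contains C1 and C5, and C5-C1 rises to a double bond.

By reaction energy is meant the difference between the separate, relaxed molecules of the two sides; the two levels differ in how the energy is computed, not in the structures: the geometries are those of B3LYP-D3(BJ)/def2-SVP; the comparison is of electronic energies in the gas phase. This step's reaction energy reads 25.7 kcal/mol at B3LYP-D3(BJ)/def2-SVP and 20.0 kcal/mol at B3LYP-D3(BJ)/def2-TZVP: a shift of -5.7 kcal/mol. For this class (167 counted steps), the median shift is -5.9 kcal/mol and eight of ten fall between -7.3 kcal/mol and -5.4 kcal/mol; among those counted, this step lies inside that span. For a further step of this class, take 5.9 kcal/mol off the value at B3LYP-D3(BJ)/def2-SVP, and the result estimates that step's reaction energy at B3LYP-D3(BJ)/def2-TZVP, allowing 1.4 kcal/mol, that span's farthest reach from its median; the margin tells how well the one level can stand in for the other in this class, not how accurate either is. For this step the rule yields 25.7 kcal/mol less 5.9 kcal/mol, that is 19.8 kcal/mol; the calculation at B3LYP-D3(BJ)/def2-TZVP has 20.0 kcal/mol; the two values lie 0.2 kcal/mol apart, inside the margin.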